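The problem as it is set: `C[CH2:5][C@H:8](C)[NH:2][OH:9]>>C[CH2:5][NH:2][C@H:8](C)[OH:9]` turns the reactant `CC[C@H](C)NO` into the single product `CCN[C@H](C)O`. How high is the barrier, and where between the two sides does the transition state stand? The convention of the answer: the level is B3LYP-D3/TZVP in the gas phase and the energies are given in electronic energy, unless something else is named; a barrier is counted from the reactant as the data set optimised it on its own. The energies are the RGD1 data set's own, at B3LYP-D3/TZVP; the set assigned the saddle point to this reaction with a trained classifier and reports no path followed from it at a DFT level; bond orders and charges are ours, at B3LYP-D3(BJ)/def2-SVP on the data set's geometries.

What has to be known at the start is which bonds change, and the drawn structures say it. In the reactant C8 carries the ethyl carbon C5 and the nitrogen N2, and N2 carries the hydroxyl oxygen O9. In the product C5 sits on N2 and O9 sits on C8. Two bonds form, C5-N2 and C8-O9. Two bonds break, C8-C5 and N2-O9. The bond between C8 and N2 is drawn on both sides. The reacting atoms make a ring of four atoms at the saddle point.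

What does such a ring cost? The forecaster reasoned that a four-centre exchange of two groups would suffer from poor overlap. It reasoned that the migrating carbon would have to bridge two centres in an awkward geometry. The weak nitrogen-oxygen bond was expected to help somewhat, and the forecaster thought that the gain on the product side would scarcely be recovered at the saddle point. A demanding climb was therefore expected.

For this case the calculation gives a 77.5 kcal/mol barrier in electronic energy at B3LYP-D3/TZVP in the gas phase (above the reactant as the data set optimised it on its own). On the height of the barrier: the blind forecast of 65.0 kcal/mol for the barrier in electronic energy at B3LYP-D3/TZVP in the gas phase (above the reactant as the data set optimised it on its own) was 12.5 kcal/mol too low.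

What lies on the other side? The calculation gives a reaction energy of -30.3 kcal/mol in electronic energy at B3LYP-D3/TZVP in the gas phase (between the molecules of the two sides, each as the data set optimised it on its own). For the way back it gives a reverse barrier in electronic energy at B3LYP-D3/TZVP in the gas phase (above the product as the data set optimised it on its own) that comes to 107.7 kcal/mol.

How wide is the ring at the saddle point? The forecaster expected C5-N2 to be long, since it pictured the carbon as bound partly to both of its neighbours. The forecaster thought that N2-O9 would be stretched beyond its usual length but short of full cleavage.

The optimised saddle point has lengths of 2.07 Å for C5-N2 and 2.20 Å for C8-O9 and 2.11 Å for C8-C5 and 2.11 Å for N2-O9 at the transition state. On the forming carbon-nitrogen contact: the forecast of 2.10 Å for C5-N2 was 0.03 Å too long, which counts as a hit. On the breaking nitrogen-oxygen contact: the forecast of 1.85 Å for N2-O9 was 0.26 Å too short.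

Distances alone do not say how much bonding is left, and a second measure has to be defined: the charges are IAO charges and the bond orders are of Wiberg's kind, in the IAO basis, at B3LYP-D3(BJ)/def2-SVP on the data set's geometries. On the two breaking bonds: the bond order of C8-C5 at the transition state, 0.34, and that of N2-O9, 0.34, are about the same. On the two forming bonds: the bond order of C5-N2 at the transition state, 0.34, is larger than that of C8-O9, 0.21.

How far has each bond changed between its values on the two sides? For the breaking pair, C8-C5 has made 66% of its change in bond order at the transition state, and N2-O9 has made 69% of its change in bond order. For the forming pair, C5-N2 has made 33% of its change in bond order, and C8-O9 has made 20% of its change in bond order. Breaking set against forming: N2-O9 is further along than C5-N2 at the transition state, and at the transition state, C8-O9 is less advanced than C8-C5.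

Where does the charge sit in this opened ring? The calculation finds O9 with a charge of -0.77 e at the transition state and C8 with a charge of 0.18 e.

What remains is the position of the saddle point as a whole. Over the four bonds, on average the four forming and breaking bonds stand at 47% of their change in bond order, and the transition state is central.

In short: a barrier of 77.5 kcal/mol in electronic energy at B3LYP-D3/TZVP in the gas phase (above the reactant as the data set optimised it on its own); a central transition state.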